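In `O=[C:8]=[C:3](F)F.CC(C)(C1CC1)[C:7]#[CH:4]>>CC(C)(C1CC1)[C:7]1=[CH:4][C:3](F)(F)[C:8]1=O`, two fluorine atoms sit on C3, an oxygen atom sits on C8, and C3 and C8 are doubly bonded to each other. Across from them, C4 is a terminal alkyne carbon bearing hydrogen, and its triple-bonded neighbour C7 bears a quaternary carbon with two methyl groups and a cyclopropyl ring. The step drawn here, read from left to right, is a [2+2] cycloaddition of a ketene with an alkyne to a cyclobutenone. Partner A is `O=[C:8]=[C:3](F)F`, which bears C3 and C8, and partner B is `[CH:4]#[C:7]C(C)(C)C1CC1`, which bears C4 and C7. Two bonds form, C3-C4 and C8-C7. C3-C8 drops to a single bond, and C7-C4 drops to a double bond. The product keeps the carbonyl on C8, the two fluorine atoms on C3 and the hydrogen on C4. By bond order is meant the Wiberg bond order in the IAO basis, by charge the IAO charge, at B3LYP-D3(BJ)/def2-SVP. Do the two new bonds grow at one pace, or does one come further by the saddle point? Which partner gives electrons, what does it cost to bend each partner into shape, how high is the barrier, and where does the step end?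

The optimised saddle point has C3-C4 at 2.70 Å and C8-C7 at 1.95 Å at the transition state. The new ring in the product has C3-C4 measuring 1.51 Å at the product end of the path and C8-C7 measuring 1.51 Å. In terms of bond order, C3-C4 stands at 9% of its change in bond order at the transition state, and C8-C7 stands at 34% of its change in bond order. Inside the partners, the same structure has a bond order of 1.47 for C3-C8 and a bond order of 2.44 for C7-C4. Along the path C3-C4 lags behind C8-C7. The path has a single stage, and the saddle point is early.

On the question of electron flow, the gap from the HOMO of partner A to the LUMO of partner B at B3LYP-D3(BJ)/def2-SVP, 7.8 eV, is larger than the gap from the HOMO of partner B to the LUMO of partner A at B3LYP-D3(BJ)/def2-SVP, 4.5 eV. The alkyne carbon C4 carries a charge of -0.25 e on C4 at the reactant end of the path, then a charge of -0.15 e on C4 at the transition state. The carbonyl carbon C8 carries a charge of 0.33 e on C8 at the reactant end of the path, then a charge of 0.27 e on C8 at the transition state.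

Energies come next, and unless something else is named, barriers are counted from the complex of the two partners and given in electronic energy, in the gas phase, at ωB97M-V/def2-TZVP//B3LYP-D3(BJ)/def2-SVP. For the bending of the two partners, the electronic distortion energy of partner B at B3LYP-D3(BJ)/def2-SVP in the gas phase, 3.5 kcal/mol, is smaller than that of partner A, 16.2 kcal/mol. Set against these costs stands an electronic interaction energy of -17.4 kcal/mol between the two distorted partners at the transition state at B3LYP-D3(BJ)/def2-SVP in the gas phase. The step itself has a 10.1 kcal/mol barrier at ωB97M-V/def2-TZVP//B3LYP-D3(BJ)/def2-SVP in the gas phase, in electronic energy, above the complex of the two partners. Its end lies at a -68.2 kcal/mol reaction energy at ωB97M-V/def2-TZVP//B3LYP-D3(BJ)/def2-SVP in the gas phase, in electronic energy, between the minima at the two ends of the path.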